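The azomethine ylide `C/[N+:5]([CH2-:8])=[CH:6]\[C:9](C)=O` has N5 at its centre, with a methyl group on it. On one side N5 is double-bonded to C6, which carries an acetyl group through C9. On the other side it holds C8, a bare methylene end with the formal negative charge. The alkyne `C[C:1]#[C:4]c1ccoc1` has two different ends as well: C4 bears a furan ring and C1 bears a methyl group.

Which carbon of the alkyne meets which end of the ylide? Two pairings are possible, and each forms two bonds. Path 2, `C/[N+:5]([CH2-:8])=[CH:6]\[C:9](C)=O.C[C:1]#[C:4]c1ccoc1>>C[N:5]1[CH2:8][C:1](C)=[C:4](c2ccoc2)[C@H:6]1[C:9](C)=O`, joins C6 to C4 and C8 to C1. Path 1, `C/[N+:5]([CH2-:8])=[CH:6]\[C:9](C)=O.C[C:1]#[C:4]c1ccoc1>>C[N:5]1[CH2:8][C:4](c2ccoc2)=[C:1](C)[C@H:6]1[C:9](C)=O`, joins C6 to C1 and C8 to C4. Each product is a five-membered ring with one nitrogen and one carbon-carbon double bond. On path 2 the furan ring ends up on the ring carbon beside the acetyl-bearing carbon, and on path 1 the methyl group stands there.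

What might the structures lead one to expect of the two barriers? The forecaster reasoned that the acetyl group would pull density toward itself. It reasoned that C8 would then be the nucleophilic end of the ylide and C6 the electrophilic end. The forecaster thought that C1 should take the nucleophilic attack, because charge developing on C4 could then be delocalized into the furan ring. The forecaster argued that C8 with C1 and C6 with C4 would be the matched pairing, and it reasoned that path 1 would lose the stabilisation by the furan ring. The forecaster thought that the furan ring beside C6 would count against path 2, but it judged that this penalty should be smaller than the electronic preference. The forecaster expected that path 2 would have the lower barrier, and it guessed the size of the gap between the two paths.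

The setting, unless another is named: electronic energy, ωB97M-V/def2-TZVP//B3LYP-D3(BJ)/def2-SVP, the gas phase, with a barrier measured from the separated molecules. On the ranking of the two paths, the blind forecast that path 2 would have the lower barrier holds: the barrier in electronic energy above the separated molecules at ωB97M-V/def2-TZVP//B3LYP-D3(BJ)/def2-SVP in the gas phase on path 1, 7.0 kcal/mol, is higher than that on path 2, 5.6 kcal/mol. The blind forecast of 1.8 kcal/mol for the gap by which path 2 would lie below the other, both barriers taken in electronic energy above the separated molecules at ωB97M-V/def2-TZVP//B3LYP-D3(BJ)/def2-SVP in the gas phase, came out 0.4 kcal/mol too large, which counts as a hit.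

What do the two transition states look like? Take path 2, with its new bonds C6-C4 and C8-C1. C8-C1 at the transition state of path 2, 2.21 Å, is shorter than C6-C4, 2.66 Å. How far have these two bonds come? The bond orders are of Wiberg's kind, in the IAO basis, at B3LYP-D3(BJ)/def2-SVP. C6-C4 has made 16% of its change in bond order at the transition state of path 2, and C8-C1 has made 31% of its change in bond order.

Path 1 gets the same two questions, with C6-C1 and C8-C4 as its new bonds. C8-C4 at the transition state of path 1, 2.28 Å, is shorter than C6-C1, 2.45 Å. C6-C1 has made 23% of its change in bond order at the transition state of path 1, and C8-C4 has made 28% of its change in bond order. C8-C4 and C6-C1 are about equally far along at the transition state of path 1.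

Where do the two saddle points lie along their paths? The transition state is early in both paths.

What does the calculation make of the fork as a whole? Path 2 is favoured over path 1, of the paths computed, and the barrier in electronic energy above the separated molecules at ωB97M-V/def2-TZVP//B3LYP-D3(BJ)/def2-SVP in the gas phase of path 2 lies 1.4 kcal/mol below that of path 1.

Do the two products differ in energy as well? The reaction energy in electronic energy between the separate, relaxed molecules of the two sides at ωB97M-V/def2-TZVP//B3LYP-D3(BJ)/def2-SVP in the gas phase on path 1, -74.3 kcal/mol, and that on path 2, -74.7 kcal/mol, are about the same.

One question remains: what do the barriers look like with the method that supplied the geometries? The barrier in electronic energy above the separated molecules at B3LYP-D3(BJ)/def2-SVP in the gas phase on path 2, 1.5 kcal/mol, is lower than that on path 1, 4.3 kcal/mol.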